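Look at the reaction as drawn: `C[N:1]=[CH2:2].C[C:4](C#N)([NH2:8])[CH3:3]>>C[C:4](C#N)=[CH2:3].C[N:1]([CH3:2])[NH2:8]`. Which bonds have to be made, and which broken? C2-H3 and N1-N8 form, while H3-C3 and N8-C4 break. What does that mean for the atoms? H3 leaves the methyl carbon C3 and lands on C2, and the amino nitrogen N8 leaves C4 and lands on N1. C4-C3 rises to a double bond, and C2-N1 drops to a single bond. Notice what stays put: C4 keeps its cyano group and its other methyl group, and N1 keeps its methyl group, which now has the new methyl group on C2 and the amino group as neighbours.

All of these changes belong to one step. At its saddle point the reacting atoms N1, C2, H3, C3, C4 and N8 form a ring of six atoms. That saddle point and the minima on both sides were optimised at B3LYP-D3(BJ)/def2-SVP. The other levels you meet here, M06-2X/def2-TZVP and ωB97M-V/def2-TZVP, are single points on those geometries.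

So what is open? How high does the saddle point stand above the two separated molecules? What happens to that number when you change the level? And how do the two sides of the reaction compare in energy?

Keep one convention in mind: unless something else is named, an energy here is an electronic energy at B3LYP-D3(BJ)/def2-SVP in the gas phase, and a barrier is counted from the separated molecules. Begin with what a change of level does. Going from B3LYP-D3(BJ)/def2-SVP to M06-2X/def2-TZVP//B3LYP-D3(BJ)/def2-SVP, in electronic energy in the gas phase, raises the barrier, counted from the separated molecules, by 6.8 kcal/mol. Take the next level in turn: going from B3LYP-D3(BJ)/def2-SVP to ωB97M-V/def2-TZVP//B3LYP-D3(BJ)/def2-SVP, in electronic energy in the gas phase, raises the barrier, counted from the separated molecules, by 6.7 kcal/mol.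

And the barriers themselves? The barrier in electronic energy above the separated molecules in the gas phase, always with the saddle point and the minima on both sides as optimised at B3LYP-D3(BJ)/def2-SVP, comes to 91.0 kcal/mol at B3LYP-D3(BJ)/def2-SVP, 97.8 kcal/mol at M06-2X/def2-TZVP and 97.7 kcal/mol at ωB97M-V/def2-TZVP.

One question remains, the two sides of the reaction. Here you compare the reactants with the products, each as separate molecules. Start at the level of the geometries, where the calculation has a reaction energy in electronic energy between the separate, relaxed molecules of the two sides at B3LYP-D3(BJ)/def2-SVP in the gas phase that comes to 22.5 kcal/mol. Next in the same order of levels stands a reaction energy in electronic energy between the separate, relaxed molecules of the two sides at M06-2X/def2-TZVP//B3LYP-D3(BJ)/def2-SVP in the gas phase that comes to 24.2 kcal/mol. The third of the set gives you a reaction energy in electronic energy between the separate, relaxed molecules of the two sides at ωB97M-V/def2-TZVP//B3LYP-D3(BJ)/def2-SVP in the gas phase that comes to 25.1 kcal/mol.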